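`CC[CH2:7][C:2]1([S@@:3](C)=[O:1])CCC1`

The bonds to make and break are H7-O1, H7-C7 and C2-S3, and they stand in this reaction: `CC[CH2:7][C:2]1([S@@:3](C)=[O:1])CCC1>>CC[CH:7]=[C:2]1CCC1.C[S:3][OH:1]`.

The step drawn here, read from left to right, is a sulfoxide syn elimination.

The reactant, `CC[CH2:7][C:2]1([S@@:3](C)=[O:1])CCC1`, is built on a cyclobutane ring of four carbons. Its ring carbon C2 is quaternary: beside its two ring bonds it carries S3 of a methyl sulfoxide and C7 of a propyl chain. S3 is a stereocentre as drawn and bears a methyl group, C2 and the oxygen O1, which is drawn with a double bond. C7 is the chain's methylene carbon and bears an ethyl group, C2 and two hydrogens, one of them H7. One molecule gives two. H7-C7 breaks, C2-S3 breaks and H7-O1 forms, while C7-C2 rises to a double bond and S3-O1 drops to a single bond. The hydrocarbon product, `CC[CH:7]=[C:2]1CCC1`, has that new double bond between C7 and the ring carbon C2, and C7 now bears the ethyl group and one hydrogen. The other product, `C[S:3][OH:1]`, is a sulfenic acid: S3 bears the methyl group and O1, and O1 now bears the former H7.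

In this class one molecule passes through the saddle point; its barriers here are measured from the reactant at its lowest located minimum, at B3LYP-D3(BJ)/def2-SVP, gas phase, on that level's own geometries and harmonic frequencies. No vibration is ever at rest; what all of them keep at absolute zero is the zero-point energy, and its change enters the barrier. A barrier of 22.0 kcal/mol with zero-point energy stands beside this step's electronic barrier of 26.2 kcal/mol: the correction is -4.2 kcal/mol. The median of the corrections over 127 counted steps of this class is -3.9 kcal/mol; between -4.3 kcal/mol and -3.6 kcal/mol lie four of five; the step told here lies inside that range. Expect a further step's barrier with zero-point energy to be its electronic barrier less 3.9 kcal/mol, with a margin of 0.4 kcal/mol, as in at least four of five counted steps of the class. What the median correction gives here, 22.3 kcal/mol, misses the computed 22.0 kcal/mol by 0.3 kcal/mol: inside the margin. With the geometries unchanged, a better level, ωB97M-V/def2-TZVP, gives this step an electronic barrier of 38.6 kcal/mol.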